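Which bonds have to be made and broken to get from left to right in `Clc1cccc([C:5](=[CH2:1])[N-:4][N+:9]#[C:8]c2ccccc2)c1>>Clc1cccc([C:5]2=[N:4][N:9]=[C:8](c3ccccc3)[CH2:1]2)c1`? The step drawn here, read from left to right, is a 1,5-electrocyclisation of an N-vinyl nitrile imine. You make one bond, C8-C1, joining the two ends of a chain, and you break none outright. What happens to the bonds around it? C5-C1 drops to a single bond. N4-C5 rises to a double bond. C8-N9 is drawn triple on the left and double on the right. What stands on the left, then? One open-chain molecule, with a formal negative charge on N4 and a formal positive charge on N9, a methylene end at C1 and C8 at the other end. And on the right? One molecule again, a five-membered ring holding two adjacent nitrogens and no formal charge on any atom. Where does that leave the methylene end? C1 is the ring's one saturated carbon, with its two hydrogens, and it now stands between C5 and C8. What sits at the reacting atoms beyond that? C8 carries a phenyl group on both sides. C5 carries a second benzene ring, and that ring has a chlorine in the position meta to C5. A single level serves throughout, B3LYP-D3(BJ)/def2-SVP in the gas phase, for geometries and harmonic frequencies too; both reaction energies are differences between the reactant and the product, each at its lowest located minimum, product side less reactant side; throughout this class one molecule becomes another; 298.15 K, every species an ideal gas at 1 atm. In electronic energy the reaction energy is -42.0 kcal/mol, in free energy -37.9 kcal/mol: this step's correction comes to +4.1 kcal/mol. This correction is made of +0.7 kcal/mol in zero-point energy and thermal enthalpy and +3.4 kcal/mol in the entropy term. Class aside, over 14,077 computed steps in which one molecule becomes another, none larger than 26 non-hydrogen atoms, the middle one of the corrections is 0.0 kcal/mol; four in five stay between -1.7 kcal/mol and +2.8 kcal/mol; so a step of no known class is estimated by its electronic reaction energy unchanged, with 2.8 kcal/mol as the margin. Counting this class alone, 133 steps give a median correction of +3.5 kcal/mol, four in five between +2.4 kcal/mol and +4.0 kcal/mol; this step's own correction lies over that range. The class's rule gives a further step's reaction energy in free energy as its electronic reaction energy plus 3.5 kcal/mol, give or take 1.1 kcal/mol, as far as that range reaches from the median; a margin here is on the correction alone, not on the reaction energy's own accuracy. This step by the coarser rule: -42.0 kcal/mol unchanged, against -37.9 kcal/mol from the calculation, a gap of 4.1 kcal/mol, outside that rule's margin of 2.8 kcal/mol. With the class known, -42.0 kcal/mol plus 3.5 kcal/mol comes to -38.5 kcal/mol, which leaves 0.6 kcal/mol to the computed -37.9 kcal/mol, inside the class's margin of 1.1 kcal/mol; of the two the class's rule lands nearer; since the class's margin is the longer side of the class's range, a step beyond the end nearer the median can still lie inside that margin. B3LYP-D3(BJ)/def2-SVP puts this step's electronic reaction energy too high: on the same geometries ωB97M-V/def2-TZVP gives -52.4 kcal/mol.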